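`C[C:4]#[C:1][CH2:8][N@@+:9](C)(c1cccnc1)[O-:3]`

I start with the groups. N9 carries four substituents: a methyl group, a pyridine ring, the oxide oxygen O3 and the methylene carbon C8. N9 has a formal plus charge and O3 a formal minus charge. C8 is bonded to the alkyne carbon C1. C1 is triple-bonded to C4, and C4 bears a methyl group.

Here is the step as drawn: `C[C:4]#[C:1][CH2:8][N@@+:9](C)(c1cccnc1)[O-:3]>>C[C:4](=[C:1]=[CH2:8])[O:3][N:9](C)c1cccnc1`.

As drawn, from left to right, this step is a [2,3] shift of propargylamine N-oxides to O-allenyl hydroxylamines.

I read the changes off the two sides. C4-O3 forms. C8-N9 breaks. C1-C8 gains double-bond character. C4-C1 is drawn triple on the left and double on the right. N9 keeps its methyl group and its pyridine ring.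

That settles the structures, and I move on to the energies. The saddle point and the minima on both sides were optimised at B3LYP-D3(BJ)/def2-SVP in the gas phase. Every other level here is a single point on those structures. I have three questions. How high is the barrier at each level? What is the reaction energy at each level? How far does each barrier stand from the value at the geometry's own level? I commit to an order: one functional after another, one basis set after another.

What follows is electronic energy at B3LYP-D3(BJ)/def2-SVP in the gas phase, with each barrier counted from the minimum at the reactant end of the path, wherever nothing else is named.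

The geometry's own level gives a barrier of 9.6 kcal/mol above the minimum at the reactant end of the path, in electronic energy at B3LYP-D3(BJ)/def2-SVP in the gas phase. I write down the next entry, a barrier of 10.4 kcal/mol above the minimum at the reactant end of the path, in electronic energy at B3LYP-D3(BJ)/6-31G(d)//B3LYP-D3(BJ)/def2-SVP in the gas phase. Then I note a barrier of 13.9 kcal/mol above the minimum at the reactant end of the path, in electronic energy at PBE0-D3(BJ)/def2-TZVP//B3LYP-D3(BJ)/def2-SVP in the gas phase. My order continues with a barrier of 15.5 kcal/mol above the minimum at the reactant end of the path, in electronic energy at ωB97X-D/def2-SVP//B3LYP-D3(BJ)/def2-SVP in the gas phase. After that I have a barrier of 16.9 kcal/mol above the minimum at the reactant end of the path, in electronic energy at ωB97X-D/def2-TZVP//B3LYP-D3(BJ)/def2-SVP in the gas phase. The final entry is a barrier of 18.4 kcal/mol above the minimum at the reactant end of the path, in electronic energy at ωB97M-V/def2-TZVP//B3LYP-D3(BJ)/def2-SVP in the gas phase.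

Now the reaction energies, in the same order. I begin with a -25.5 kcal/mol reaction energy between the minima at the two ends of the path, in electronic energy at B3LYP-D3(BJ)/def2-SVP in the gas phase. Next I write a -22.9 kcal/mol reaction energy between the minima at the two ends of the path, in electronic energy at B3LYP-D3(BJ)/6-31G(d)//B3LYP-D3(BJ)/def2-SVP in the gas phase. Then comes a -20.4 kcal/mol reaction energy between the minima at the two ends of the path, in electronic energy at PBE0-D3(BJ)/def2-TZVP//B3LYP-D3(BJ)/def2-SVP in the gas phase. I add a -24.8 kcal/mol reaction energy between the minima at the two ends of the path, in electronic energy at ωB97X-D/def2-SVP//B3LYP-D3(BJ)/def2-SVP in the gas phase. The next entry is a -19.7 kcal/mol reaction energy between the minima at the two ends of the path, in electronic energy at ωB97X-D/def2-TZVP//B3LYP-D3(BJ)/def2-SVP in the gas phase. I close this set with a -18.7 kcal/mol reaction energy between the minima at the two ends of the path, in electronic energy at ωB97M-V/def2-TZVP//B3LYP-D3(BJ)/def2-SVP in the gas phase.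

That leaves the third question, and I keep the order. I start at the top: from B3LYP-D3(BJ)/def2-SVP to B3LYP-D3(BJ)/6-31G(d)//B3LYP-D3(BJ)/def2-SVP the barrier, counted from the minimum at the reactant end of the path, moves by 0.8 kcal/mol: the two values count as about the same; both barriers are in electronic energy in the gas phase. Next name: from B3LYP-D3(BJ)/def2-SVP to PBE0-D3(BJ)/def2-TZVP//B3LYP-D3(BJ)/def2-SVP the barrier, counted from the minimum at the reactant end of the path, rises by 4.3 kcal/mol; both barriers are in electronic energy in the gas phase. I keep going: from B3LYP-D3(BJ)/def2-SVP to ωB97X-D/def2-SVP//B3LYP-D3(BJ)/def2-SVP the barrier, counted from the minimum at the reactant end of the path, rises by 5.9 kcal/mol; both barriers are in electronic energy in the gas phase. One more pair: from B3LYP-D3(BJ)/def2-SVP to ωB97X-D/def2-TZVP//B3LYP-D3(BJ)/def2-SVP the barrier, counted from the minimum at the reactant end of the path, rises by 7.3 kcal/mol; both barriers are in electronic energy in the gas phase. I finish my order here: from B3LYP-D3(BJ)/def2-SVP to ωB97M-V/def2-TZVP//B3LYP-D3(BJ)/def2-SVP the barrier, counted from the minimum at the reactant end of the path, rises by 8.8 kcal/mol; both barriers are in electronic energy in the gas phase.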